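A student asks: how high is the barrier of this step, and how much does that number differ from one level of theory to another?

Begin with the bonds in `CCOC(=O)[C:7]1=[CH:5]CCC[C@@H:4]1[N:6]=[N+:9]=[N-:2]>>CCOC(=O)[C:7]1=[CH:4]CCC[C@H:5]1[N:2]=[N+:9]=[N-:6]`: N2-C5 forms and N6-C4 breaks. Read the drawing from left to right. The ring has six members and carries the ester group on C7. C7 is doubly bonded to C5, and C4 bears the azide through N6. N2 is the terminal nitrogen of that azide, and N9 stands between N2 and N6. C4-C7 rises to a double bond and C7-C5 drops to a single bond, in the same step. On the right the azide is attached to C5 through N2, and the ring double bond lies between C7 and C4.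

As drawn, from left to right, this step is a [3,3]-sigmatropic shift of an allylic azide (Winstein rearrangement). The two sides of this step are mirror images of one molecule, which a drawing without stereo marks does not show: the step is degenerate.

Now to your question. The saddle point and the minima on both sides were optimised at B3LYP-D3(BJ)/def2-SVP in the gas phase, and that is the geometry's own level. Every other level here is a single point on those geometries. Two things are open. What does each of the other levels do to the barrier, and in which direction? And what barrier stands at each level once those shifts are known?

What follows is electronic energy at B3LYP-D3(BJ)/def2-SVP in the gas phase wherever nothing else is named, with each barrier counted from the reactant at its lowest located minimum.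

Take the shifts one level at a time. Set against B3LYP-D3(BJ)/def2-SVP, B3LYP/def2-SVP//B3LYP-D3(BJ)/def2-SVP raises the barrier, counted from the reactant at its lowest located minimum, by 2.2 kcal/mol, both in electronic energy in the gas phase. Next, set against B3LYP-D3(BJ)/def2-SVP, M06-2X/6-31G(d)//B3LYP-D3(BJ)/def2-SVP raises the barrier, counted from the reactant at its lowest located minimum, by 2.7 kcal/mol, both in electronic energy in the gas phase. Then, set against B3LYP-D3(BJ)/def2-SVP, PBE0-D3(BJ)/def2-SVP//B3LYP-D3(BJ)/def2-SVP raises the barrier, counted from the reactant at its lowest located minimum, by 3.0 kcal/mol, both in electronic energy in the gas phase. The last name appears with two basis sets. With the first of them, set against B3LYP-D3(BJ)/def2-SVP, ωB97X-D/def2-SVP//B3LYP-D3(BJ)/def2-SVP raises the barrier, counted from the reactant at its lowest located minimum, by 6.1 kcal/mol, both in electronic energy in the gas phase. With the second, set against B3LYP-D3(BJ)/def2-SVP, ωB97X-D/def2-TZVP//B3LYP-D3(BJ)/def2-SVP raises the barrier, counted from the reactant at its lowest located minimum, by 3.5 kcal/mol, both in electronic energy in the gas phase.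

With the shifts in hand, what are the barriers themselves, in the same order? The barrier in electronic energy above the reactant at its lowest located minimum in the gas phase, always with the saddle point and the minima on both sides as optimised at B3LYP-D3(BJ)/def2-SVP, comes to 26.0 kcal/mol at B3LYP-D3(BJ)/def2-SVP, 28.2 kcal/mol at B3LYP/def2-SVP, 28.7 kcal/mol at M06-2X/6-31G(d), 29.0 kcal/mol at PBE0-D3(BJ)/def2-SVP, 32.1 kcal/mol at ωB97X-D/def2-SVP and 29.5 kcal/mol at ωB97X-D/def2-TZVP.

What separates the two sides of the step in energy? Between them the calculation finds a 0.0 kcal/mol reaction energy in electronic energy between the separate, relaxed molecules of the two sides at B3LYP-D3(BJ)/def2-SVP in the gas phase. Another level gives a 0.0 kcal/mol reaction energy in electronic energy between the separate, relaxed molecules of the two sides at ωB97X-D/def2-TZVP//B3LYP-D3(BJ)/def2-SVP in the gas phase.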